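The forecaster could see two drawn molecules, the bonds that change between them and the product; no energy, no distance and no charge from any calculation was on view. The reaction as drawn is `C[Si](C)(C)[N:6]=[N+:7]=[N-:8].[CH:4]#[CH:2]>>C[Si](C)(C)[n:6]1[n:7][n:8][cH:2][cH:4]1`. To fix the names, partner A is `C[Si](C)(C)[N:6]=[N+:7]=[N-:8]`, which bears N6, N7 and N8, and partner B is `[CH:4]#[CH:2]`, which bears C2 and C4. In partner A the trimethylsilyl group sits on N6, N7 is the middle nitrogen and N8 is the free end of the chain of three nitrogens. Partner B is a symmetric two-carbon molecule with one hydrogen on each carbon. Two new bonds are needed to reach the product `C[Si](C)(C)[n:6]1[cH:4][cH:2][n:8][n:7]1`: N6-C4 forms and N8-C2 forms, and nothing is drawn as breaking. The product holds a ring of five atoms, made of the three nitrogens and the two carbons.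

From this the forecaster reasoned that both new bonds would be made in a single pericyclic event with one compact transition state. It reasoned that any unevenness between the two new bonds should come from partner A alone, since partner B looks the same from either end. The forecaster mistook N8 for the more nucleophilic end of the chain, which in an azide is the substituted nitrogen, here N6, and thought that N8 would be open to approach, so it expected N8-C2 to be the tighter contact at the top of the barrier. The silyl-bearing N6 was expected to hang back somewhat, so N6-C4 should be the longer of the two by a slight margin. On the height of the barrier, the forecaster argued that neither molecule carries a group that would help the other, so the frontier orbitals should lie far apart and the addition should be slow. It assumed that the complex of the two molecules before reaction would cost next to nothing to leave. On the look of the transition state, the forecaster judged that the multiple bonds would be about midway through their reorganisation, with the outline of the ring already in place, and it concluded that the transition state should be called central.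

Now to the optimised saddle point, where the reacting atoms form a ring of five atoms. On the silyl side it shows an N6-C4 distance of 2.15 Å at the transition state. For that contact, the forecast of 2.26 Å for N6-C4 is 0.11 Å longer than the calculated value and counts as a hit. At the free end of the nitrogen chain the geometry has an N8-C2 distance of 2.16 Å. The forecast of 2.18 Å for N8-C2 is 0.02 Å longer than the calculated value and counts as a hit. Set side by side, N6-C4 at the transition state, 2.15 Å, and N8-C2, 2.16 Å, are about the same.

The energy comes next, and it needs its convention spelled out: barriers are counted from the complex of the two partners; unless something else is named they are given in electronic energy, in the gas phase, at ωB97M-V/def2-TZVP//B3LYP-D3(BJ)/def2-SVP. The climb to the saddle point comes out in the calculation as a barrier in electronic energy above the complex of the two partners at ωB97M-V/def2-TZVP//B3LYP-D3(BJ)/def2-SVP in the gas phase that comes to 23.9 kcal/mol. Held against this number, the blind forecast of 22.0 kcal/mol for the barrier in electronic energy above the complex of the two partners at ωB97M-V/def2-TZVP//B3LYP-D3(BJ)/def2-SVP in the gas phase lies 1.9 kcal/mol under the calculated value and counts as a hit. Beyond the saddle point the path ends at the triazole ring with a reaction energy of -66.0 kcal/mol in electronic energy between the minima at the two ends of the path at ωB97M-V/def2-TZVP//B3LYP-D3(BJ)/def2-SVP in the gas phase.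

What remains is how far the bonding has come at the top of the climb. A word on terms: by bond order is meant the Wiberg bond order in the IAO basis, by charge the IAO charge, at B3LYP-D3(BJ)/def2-SVP. The two new contacts carry a bond order of 0.31 for N6-C4 at the transition state and a bond order of 0.32 for N8-C2. Inside partner B the analysis finds a bond order of 2.60 for C4-C2. Measured against the finished ring, the two forming bonds have made 24% of their change in bond order on average. As to where the saddle point lies along the way, the blind forecast that the transition state would be central does not hold: this is an early transition state.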